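`[N-:4]=[N+:6]=[O:1].CC(C)(C)O[C:9](C)=[CH2:8]`

The bonds to be made and broken among N4, N6, O1, C8 and C9 are read from the reaction as drawn: `[N-:4]=[N+:6]=[O:1].CC(C)(C)O[C:9](C)=[CH2:8]>>CC(C)(C)O[C@:9]1(C)[O:1][N:6]=[N:4][CH2:8]1`. As drawn, from left to right, this step is a 1,3-dipolar cycloaddition of nitrous oxide to an alkene. On the left stand two molecules. Nitrous oxide is a chain of three atoms with N6 in the middle, drawn with a double bond along each link, a formal negative charge on the terminal N4 and a formal positive charge on N6. The alkene is the tert-butyl ether of an enol: its double bond joins C9 to C8, a methylene end, and C9 carries a methyl group and the oxygen of the tert-butoxy group. On the right stands one molecule, a five-membered ring closed through O1, N6, N4, C8 and C9, with its one double bond between the two nitrogens. Two bonds form: O1-C9 at the oxygen end of the chain and N4-C8 at the nitrogen end. No bond is gone outright. O1-N6 drops to a single bond, and C9-C8 drops to a single bond. The product is drawn with no formal charges. C9 is a stereocentre in the product, and the drawing gives it one configuration. Energies, geometries and harmonic frequencies alike come from B3LYP-D3(BJ)/def2-SVP, gas phase; in this class two molecules become one; for both reaction energies the reactant side's energy is taken off the product side's: a difference between the separate, relaxed molecules of the two sides; each species counts as an ideal gas at 1 atm, 298.15 K. A correction of +14.8 kcal/mol leads from this step's reaction energy of -10.0 kcal/mol in electronic energy to 4.8 kcal/mol in free energy. The entropy term alone comes to +13.2 kcal/mol: the product is one molecule where two moved and turned freely, and that motion is now vibration; beside the entropy term stands +1.6 kcal/mol of zero-point energy and thermal enthalpy. For the 22,021 computed steps of whatever class in which two molecules become one, the largest with 28 non-hydrogen atoms, the median correction is +18.1 kcal/mol, four in five from +16.1 kcal/mol to +19.7 kcal/mol; where no class is known, add 18.1 kcal/mol to the electronic reaction energy and keep a margin of 2.0 kcal/mol. That margin comes from the classes counted, most of them cycloadditions, and does not hold for every class: many steps that join two molecules add only about 15 kcal/mol. Counting this class alone, 152 steps give a median correction of +14.3 kcal/mol, four in five between +13.6 kcal/mol and +15.3 kcal/mol; this step's own correction lies inside that range. For a further step of the class: add 14.3 kcal/mol to its electronic reaction energy to obtain the one in free energy; margin 1.0 kcal/mol (how far that range reaches from its median); the two margins come from how far the corrections scatter; the error of the level itself is in neither. For this step the count of molecules alone leads to 8.1 kcal/mol, the calculation to 4.8 kcal/mol: a gap of 3.3 kcal/mol, outside the count's margin of 2.0 kcal/mol. The class's rule on this step: -10.0 kcal/mol plus 14.3 kcal/mol gives 4.3 kcal/mol, 0.5 kcal/mol from the computed 4.8 kcal/mol, inside the class's margin of 1.0 kcal/mol; on this step the class's rule is the closer of the two.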